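`C1CC1[C:1](C1CC1)=[CH:2][CH2:4][N:5]=[N+:8]=[N-:3]`

A: Two cyclopropyl rings sit on C1, which is doubly bonded to C2, and C2 is joined to the methylene carbon C4, which carries the azide group through N5: `C1CC1[C:1](C1CC1)=[CH:2][CH2:4][N:5]=[N+:8]=[N-:3]>>C1CC1[C:1](C1CC1)([N:3]=[N+:8]=[N-:5])[CH:2]=[CH2:4]`. N8 is the central nitrogen of that group, and N3 is its far end.

B: Which bonds have to form and which have to break?

A: N3-C1 forms and N5-C4 breaks. C4-C2 rises to a double bond, and C2-C1 drops to a single bond.

A: The step drawn here, read from left to right, is a [3,3]-sigmatropic shift of an allylic azide (Winstein rearrangement).

B: The new bond lands on the carbon with both rings, and the old one leaves the methylene end. What are the lengths of these two bonds at the ends of the path?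

A: The breaking bond starts as N5-C4 at 1.49 Å at the reactant end of the path, and the new bond ends as N3-C1 at 1.51 Å at the product end of the path.

B: And at the saddle point?

A: The optimised structure has 2.22 Å for N3-C1 and 2.25 Å for N5-C4 at the transition state.

B: How far has each bond come?

A: Bond orders are Wiberg bond orders in the IAO basis and charges are IAO charges, at B3LYP-D3(BJ)/def2-SVP. In those terms, N3-C1 stands at 31% of its change in bond order at the transition state, and N5-C4 stands at 70% of its change in bond order. Along the path N3-C1 lags behind N5-C4.

B: Which of the two bonds carries the motion across the saddle point?

A: The calculation finds a single imaginary frequency of 249i cm-1. N3-C1 makes up 40% of the stretching of the two forming and breaking bonds in the imaginary mode, and N5-C4 makes up 60% of the stretching of the two forming and breaking bonds in the imaginary mode.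

B: The two nitrogen-nitrogen bonds are drawn double on both sides. What do they look like at the saddle point?

A: The bond orders there are N3-N8 with a bond order of 1.90 at the transition state and N8-N5 with a bond order of 1.93.

B: Does charge shift between N3 and C1 as they meet?

A: For the nitrogen the charges come to -0.20 e on N3 at the reactant end of the path and -0.35 e on N3 at the transition state. For the carbon they come to 0.03 e on C1 at the reactant end of the path and 0.14 e on C1 at the transition state.

B: Where does the saddle point lie between reactant and product?

A: The saddle point is central, and on average the two forming and breaking bonds stand at 51% of their change in bond order at the transition state.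

B: Does the path run through any pause on the way?

A: Along the path the bonds change in one stage.

B: How high is the climb?

A: What follows is electronic energy with zero-point energy at ωB97X-D/def2-TZVP on geometries from B3LYP-D3(BJ)/def2-SVP in the gas phase wherever nothing else is named, with each barrier counted from the minimum at the reactant end of the path. The azide has to pass a barrier of 26.8 kcal/mol in electronic energy with zero-point energy above the minimum at the reactant end of the path at ωB97X-D/def2-TZVP//B3LYP-D3(BJ)/def2-SVP in the gas phase.

B: And where does the step end?

A: The step closes with a reaction energy in electronic energy with zero-point energy between the minima at the two ends of the path at ωB97X-D/def2-TZVP//B3LYP-D3(BJ)/def2-SVP in the gas phase that comes to 2.6 kcal/mol.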